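Take the step `O=c1o[c:1](C(F)(F)F)[cH:3][cH:9][cH:4]1.OC[C:5]#[CH:6]>>O=C1O[C@@:1]2(C(F)(F)F)[CH:3]=[CH:9][C@@H:4]1[CH:6]=[C:5]2CO`: the bonds to be made are C4-C6 and C1-C5, and as drawn no bond breaks. C1 is the ring carbon that carries the trifluoromethyl group and the ring oxygen, and C4 is the ring carbon next to the carbonyl carbon. C5 carries the hydroxymethyl group, and C6 is the alkyne end with its hydrogen. The rest is reshuffling: C3-C1 and C4-C9 drop to single bonds, C9-C3 rises to a double bond, and the triple bond C6-C5 ends as a double bond.

The step drawn here, read from left to right, is a Diels-Alder reaction of a 2-pyrone with an alkyne.

Four things are open. How high is the climb to the saddle point? From which starting point is that height counted? What becomes of the number when the same structures are handed to other levels of theory? And how much energy does the step give back at the end?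

Throughout, energies are given in electronic energy at ωB97M-V/def2-TZVP//B3LYP-D3(BJ)/def2-SVP in the gas phase, unless something else is named, and a barrier is counted from the separated molecules. The calculation gives this step a 22.5 kcal/mol barrier in electronic energy above the separated molecules at ωB97M-V/def2-TZVP//B3LYP-D3(BJ)/def2-SVP in the gas phase. That is the number for two reagents that have yet to meet. On the way to the saddle point, though, the two molecules also pass through a minimum where they have come together as a complex, and that complex is a starting point of its own. From it, the same saddle point carries a 29.3 kcal/mol barrier in electronic energy above the complex of the two partners at ωB97M-V/def2-TZVP//B3LYP-D3(BJ)/def2-SVP in the gas phase. The gap between the two starting points also has a value at the level that produced the geometries. Counted from the complex of the two partners the barrier in electronic energy at B3LYP-D3(BJ)/def2-SVP in the gas phase is 9.1 kcal/mol higher than counted from the separated molecules. Keep basis-set superposition in mind: with a double-zeta basis, partners that sit close use each other's basis functions, so the complex and the saddle point both come out a few kcal/mol too low relative to the separated molecules.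

Now the count returns to the separated molecules, and the question turns to the level of theory. Keeping the structures of the saddle point and of the minima on both sides as B3LYP-D3(BJ)/def2-SVP gave them, the barrier in electronic energy above the separated molecules in the gas phase is 17.2 kcal/mol at B3LYP-D3(BJ)/def2-SVP, 25.5 kcal/mol at B3LYP/6-31G(d), 22.8 kcal/mol at M06-2X/def2-TZVP, 21.1 kcal/mol at ωB97X-D/def2-SVP and 22.5 kcal/mol at ωB97M-V/def2-TZVP. Each of these can also be read as a shift against the level that made the geometries. Taken singly, going from B3LYP-D3(BJ)/def2-SVP to B3LYP/6-31G(d)//B3LYP-D3(BJ)/def2-SVP, in electronic energy in the gas phase, raises the barrier, counted from the separated molecules, by 8.3 kcal/mol. Likewise, going from B3LYP-D3(BJ)/def2-SVP to M06-2X/def2-TZVP//B3LYP-D3(BJ)/def2-SVP, in electronic energy in the gas phase, raises the barrier, counted from the separated molecules, by 5.6 kcal/mol. In the same way, going from B3LYP-D3(BJ)/def2-SVP to ωB97X-D/def2-SVP//B3LYP-D3(BJ)/def2-SVP, in electronic energy in the gas phase, raises the barrier, counted from the separated molecules, by 3.9 kcal/mol.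

Where does the step lead? It ends in the bridged product `O=C1O[C@@:1]2(C(F)(F)F)[CH:3]=[CH:9][C@@H:4]1[CH:6]=[C:5]2CO`. C1 and C4 are now bridgeheads, linked by three two-atom bridges: the ring oxygen with the carbonyl carbon, C3 with C9, and C5 with C6. The path shows a reaction energy of -31.6 kcal/mol in electronic energy between the minima at the two ends of the path at B3LYP-D3(BJ)/def2-SVP in the gas phase. The step has a reaction energy of -35.5 kcal/mol in electronic energy between the minima at the two ends of the path at ωB97M-V/def2-TZVP//B3LYP-D3(BJ)/def2-SVP in the gas phase.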